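One bond has to be made and one broken in `CC(=O)c1cccc(/[N:2]=[CH:4]/[CH:5]=[C:8](/C)[CH3:1])c1>>CC(=O)c1cccc([NH:2]/[CH:4]=[CH:5]\[C:8](C)=[CH2:1])c1`: H1-N2 forms and H1-C1 breaks. The hydrogen H1 starts on the methyl carbon C1, attached to C8, and ends on the imine nitrogen N2. Between these two atoms runs the chain C8, C5, C4, and the drawn double bonds shift along it. C1-C8 rises to a double bond and C5-C4 rises to a double bond, while C8-C5 drops to a single bond and C4-N2 drops to a single bond. The second methyl group on C8, the aryl ring on N2 and the acetyl group on that ring stand unchanged on both sides of the arrow.

The step drawn here, read from left to right, is a [1,5] sigmatropic shift of hydrogen from a methyl group, cis to the imine carbon and facing the lone pair of nitrogen, to the nitrogen of a 1-azadiene, giving a dienamine.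

What does this transfer cost, and what energy separates the two ends of the step? Each level of theory gives its own answer to both questions. The level is B3LYP-D3(BJ)/def2-SVP in the gas phase, the energies are given in electronic energy and a barrier is counted from the reactant at its lowest located minimum, unless something else is named. The saddle point and the minima on both sides were optimised at B3LYP-D3(BJ)/def2-SVP, and every other level in this text is a single point on those structures.

How high does the saddle point stand at the level of the optimisation? For the passage of H1 from C1 to N2, the calculation finds a barrier of 25.5 kcal/mol above the reactant at its lowest located minimum, in electronic energy at B3LYP-D3(BJ)/def2-SVP in the gas phase. What lies between `CC(=O)c1cccc(/N=C/C=C(C)C)c1` and `C=C(C)/C=C\Nc1cccc(C(C)=O)c1`? Here the answer is a reaction energy of 1.6 kcal/mol between the reactant and the product, each at its lowest located minimum, in electronic energy at B3LYP-D3(BJ)/def2-SVP in the gas phase.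

A second functional and a second basis set come next, in M06-2X/6-311+G(d,p). What does this single point assign to the same saddle point? It yields a barrier of 28.7 kcal/mol above the reactant at its lowest located minimum, in electronic energy at M06-2X/6-311+G(d,p)//B3LYP-D3(BJ)/def2-SVP in the gas phase. The two ends of the step receive a reaction energy of 2.0 kcal/mol between the reactant and the product, each at its lowest located minimum, in electronic energy at M06-2X/6-311+G(d,p)//B3LYP-D3(BJ)/def2-SVP in the gas phase. And what is the shift against the level of the optimisation? From B3LYP-D3(BJ)/def2-SVP to M06-2X/6-311+G(d,p)//B3LYP-D3(BJ)/def2-SVP the barrier, counted from the reactant at its lowest located minimum, rises by 3.2 kcal/mol; both barriers are in electronic energy in the gas phase.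

One more single point on the optimised structures remains, with a functional and a basis set of its own. What does it make of the passage of H1? The computed value is a barrier of 29.4 kcal/mol above the reactant at its lowest located minimum, in electronic energy at ωB97M-V/def2-TZVP//B3LYP-D3(BJ)/def2-SVP in the gas phase. For the two ends of the step it has a reaction energy of 2.5 kcal/mol between the reactant and the product, each at its lowest located minimum, in electronic energy at ωB97M-V/def2-TZVP//B3LYP-D3(BJ)/def2-SVP in the gas phase. What is the shift this time? From B3LYP-D3(BJ)/def2-SVP to ωB97M-V/def2-TZVP//B3LYP-D3(BJ)/def2-SVP the barrier, counted from the reactant at its lowest located minimum, rises by 3.9 kcal/mol; both barriers are in electronic energy in the gas phase.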